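`O=c1o[cH:6][cH:1][cH:7][cH:9]1.CO[C:4]#[C:8]C`

Which bonds have to be made and which broken across C9, C6, C4 and C8 in `O=c1o[cH:6][cH:1][cH:7][cH:9]1.CO[C:4]#[C:8]C>>CO[C:4]1=[C:8](C)[C@H:6]2OC(=O)[C@@H:9]1[CH:7]=[CH:1]2`?

As drawn, from left to right, this step is a Diels-Alder reaction of a 2-pyrone with an alkyne.

C9-C4 and C6-C8 are the two new bonds of the product side. No bond is gone as drawn. C4-C8, a triple bond in the alkyne, is a double bond in the product. C7-C1 rises to a double bond, and C9-C7 and C1-C6 each drop to a single bond.

What are the molecules on the two sides? The pyrone is a six-membered ring that holds one oxygen, and one of its ring carbons is a carbonyl carbon. The alkyne has a methoxy group at one end of its triple bond and a methyl group at the other. The product is a single bicyclic molecule: C6 and C9 are its bridgeheads, linked through C8 and C4, through C1 and C7, and through the ring oxygen and the carbonyl carbon.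

What sits at the reacting atoms? C9 carries a hydrogen and is bonded to the carbonyl carbon and to C7. C6 carries a hydrogen and is bonded to the ring oxygen and to C1. C4 bears the methoxy group and C8 the methyl group. In the product, C6 and C9 are drawn as stereocentres.

One set of geometries, optimised at B3LYP-D3(BJ)/def2-SVP, serves both levels; electronic energies in the gas phase are used throughout; each reaction energy is taken between the separate, relaxed molecules of the two sides.

At B3LYP/def2-SVP this step's reaction energy is -32.8 kcal/mol; at B3LYP-D3(BJ)/def2-SVP it is -41.7 kcal/mol; the shift is -8.9 kcal/mol.

For this class (389 counted steps), the shift has a median of -9.0 kcal/mol, eight of ten from -10.6 kcal/mol to -7.8 kcal/mol; this step is among those counted and lies inside that span.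

Given a further step of the class, take 9.0 kcal/mol off its reaction energy at B3LYP/def2-SVP to estimate the one at B3LYP-D3(BJ)/def2-SVP, allowing 1.6 kcal/mol (how far the span above reaches from its median); such a margin covers the move from one level to the other and says nothing of the error left at the second.

For this step the rule yields -32.8 kcal/mol less 9.0 kcal/mol, that is -41.8 kcal/mol, against -41.7 kcal/mol at B3LYP-D3(BJ)/def2-SVP, 0.1 kcal/mol away, inside the margin.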